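Which bonds change when this ring gives up carbon monoxide, and how high is the barrier?

Start with the drawing, and with the groups on and beside the reacting atoms: `O=[C:7]1[C:6](=[O:3])[O:1][C:2](C(F)(F)F)=[C:4]1C1CC1>>[O+:3]#[C-:6].O=[C:7]=[C:4](C1CC1)[C:2](C(F)(F)F)=[O:1]`.

The step drawn here, read from left to right, is a loss of carbon monoxide from a furan-2,3-dione to an alpha-oxoketene.

The reactant is a ring of five atoms, running C7, C6, O1, C2, C4, with C4 joined back to C7. C2 carries the trifluoromethyl group, and C4 carries the cyclopropyl group, a ring of three carbons. The one double bond between ring atoms joins C2 and C4. C6 bears O3 as a carbonyl oxygen and stands between C7 and the ring oxygen O1. C7 bears a carbonyl oxygen of its own, which has no label and keeps its double bond throughout. The bonds to the trifluoromethyl and cyclopropyl groups stay as drawn on both sides.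

Two bonds break, and both belong to C6: O1-C6 and C6-C7. C6 leaves the ring with O3 alone, as carbon monoxide. C6-O3 rises to a triple bond, and as drawn C6 bears a formal negative charge and O3 a formal positive one. The ring is open in the other product, `O=[C:7]=[C:4]([C:2](=[O:1])C(F)(F)F)C1CC1`. There O1-C2 rises to a double bond, and C2 now bears O1 as a carbonyl oxygen along with the trifluoromethyl group. C4-C2 drops to a single bond. C7-C4 rises to a double bond, and C7 now bears two double bonds, one to its oxygen and one to C4, while C4 still carries the cyclopropyl group.

Electronic energies in the gas phase, barriers from the reactant at its lowest located minimum; both levels on geometries from B3LYP-D3(BJ)/def2-SVP.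

Between M06-2X/def2-TZVP and ωB97M-V/def2-TZVP this step's barrier moves by -0.7 kcal/mol: from 29.2 kcal/mol to 28.5 kcal/mol.

For that change the class's median is -1.0 kcal/mol over 219 steps computed alike; eight of ten lie between -1.5 kcal/mol and -0.4 kcal/mol; this step lies inside that span.

A next step of this class computed alike: its barrier at M06-2X/def2-TZVP plus the class's median, give or take 0.6 kcal/mol, is what to expect at ωB97M-V/def2-TZVP: it held in eight of ten or more of these steps.

Tried on this step: 28.2 kcal/mol expected, 28.5 kcal/mol found at ωB97M-V/def2-TZVP: off by 0.3 kcal/mol, inside the allowance.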